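Question: how does the ring closure of `[CH2:7]=[C:8]=[CH:6]C(C)[N:9]=[CH2:1]` to `C=C1[CH-][C@H](C)[N+]1=C` run along its path, where does the transition state lie, and how high is the barrier?

Start with the structures as drawn. The reactant is an open chain. N9 is doubly bonded to the methylene carbon C1 and singly bonded to a carbon that carries a methyl group. That same carbon is bonded to C6, the inner end of an allene whose central carbon is C8 and whose terminal methylene is C7. In the product N9 is bonded to C8, so a four-membered ring has closed. It contains N9, C8, C6 and the methyl-bearing carbon. As drawn, N9 carries a formal positive charge and keeps its double bond to C1, C6 carries a formal negative charge, and C7 stays outside the ring as a methylene group on C8. N9-C8 forms, and it is the only bond that does. The whole reaction is `CC([N:9]=[CH2:1])[CH:6]=[C:8]=[CH2:7]>>C[C@@H]1[N+:9](=[CH2:1])[C:8](=[CH2:7])[CH-:6]1`.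

What would one expect from this alone? The forecaster reasoned that the lone pair on nitrogen would attack the central allene carbon. It thought that an imine nitrogen should be a poor nucleophile and that an allene without an activating group should be a poor electrophile. The forecaster argued that closing a small ring would be costly and that the separated charges would find no stabilisation without a solvent. It reasoned that these costs would pile up in the barrier. The forecaster assumed that the product should lie high above the reactant, so that the transition state should look like the product. It reasoned that no second event would intervene, since only one bond forms.

Now follow the path, watching the distance between N9 and C8. Two conventions come in here: barriers are counted from the minimum at the reactant end of the path; unless something else is named they are given in electronic energy, in the gas phase, at B3LYP-D3(BJ)/def2-SVP, and the bond orders are of Wiberg's kind, in the IAO basis.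

The place to look is the top of the climb, where the question is how close nitrogen stands to the allene carbon. The calculation finds that 67% into the stretch of the path in which the bonds change, the electronic energy at B3LYP-D3(BJ)/def2-SVP in the gas phase stands at 43.4 kcal/mol above the minimum at the reactant end of the path; N9-C8 is 1.73 Å long (bond order 0.61). On location, the blind forecast that the transition state would be late holds: judged by how far the bond changes have come, the transition state is late.

Next look at the end of the stretch, where the ring is closed: 100% into the stretch of the path in which the bonds change, the electronic energy at B3LYP-D3(BJ)/def2-SVP in the gas phase stands at 37.3 kcal/mol above the minimum at the reactant end of the path; N9-C8 is 1.51 Å long (bond order 0.91). The blind forecast that the path would run in one stage holds: the path runs in one stage.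

How high is the climb? The path's top corresponds to a 43.4 kcal/mol barrier in electronic energy above the minimum at the reactant end of the path at B3LYP-D3(BJ)/def2-SVP in the gas phase. A single-point energy on the same geometries yields a 47.9 kcal/mol barrier in electronic energy above the minimum at the reactant end of the path at ωB97M-V/def2-TZVP//B3LYP-D3(BJ)/def2-SVP in the gas phase. As for the height, the blind forecast of 38.0 kcal/mol for the barrier in electronic energy above the minimum at the reactant end of the path at B3LYP-D3(BJ)/def2-SVP in the gas phase came out 5.4 kcal/mol too low.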